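`CCOc1cc[n:2]cc1.C=CC[CH2:7][Br:9]`

Start with what the drawing gives. N2 is the nitrogen of a six-membered ring, with a ring carbon bearing hydrogen on either side of it and an ethoxy group on the ring carbon opposite. C7 is a methylene carbon that carries the bromine Br9, and on its other side stands a second methylene and then the terminal alkene. Drawn out, the step is `CCOc1cc[n:2]cc1.C=CC[CH2:7][Br:9]>>C=CC[CH2:7][n+:2]1ccc(OCC)cc1.[Br-:9]`. The step drawn here, read from left to right, is a Menshutkin-type alkylation of an azine at nitrogen by an alkyl halide. Between the two sides, N2-C7 forms and C7-Br9 breaks in the same step. Two neutral molecules go in, and a ring with a positive charge on nitrogen comes out beside a bromide ion.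

A chemist planning this alkylation wants one figure for the barrier, but which one? How high does the saddle point stand in bare electronic energy? Where does that figure go as each thermal term comes in? And where does the count begin, at the two separate molecules or at the complex they form?

For all that comes next, the level is ωB97M-V/def2-TZVP//B3LYP-D3(BJ)/ma-def2-SVP (with p functions on hydrogen) in a conductor-like polarizable continuum model of acetonitrile and the energies are given in electronic energy, unless something else is named; a barrier is counted from the separated molecules; the geometries were optimised in that medium too. The step faces a barrier in electronic energy above the separated molecules at ωB97M-V/def2-TZVP//B3LYP-D3(BJ)/ma-def2-SVP (with p functions on hydrogen) in a conductor-like polarizable continuum model of acetonitrile that comes to 16.8 kcal/mol.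

Zero-point energy is the vibrational energy that a molecule keeps even in its lowest vibrational state. With that term included, the step faces a barrier in electronic energy with zero-point energy above the separated molecules at ωB97M-V/def2-TZVP//B3LYP-D3(BJ)/ma-def2-SVP (with p functions on hydrogen) in a conductor-like polarizable continuum model of acetonitrile that comes to 17.1 kcal/mol. Next on the ladder stands a barrier in enthalpy above the separated molecules at ωB97M-V/def2-TZVP//B3LYP-D3(BJ)/ma-def2-SVP (with p functions on hydrogen) in a conductor-like polarizable continuum model of acetonitrile that comes to 17.5 kcal/mol. Free energy comes after that, and the calculation arrives at a barrier in free energy (harmonic, 1 atm) above the separated molecules at ωB97M-V/def2-TZVP//B3LYP-D3(BJ)/ma-def2-SVP (with p functions on hydrogen) in a conductor-like polarizable continuum model of acetonitrile that comes to 27.4 kcal/mol. Low modes can be handled another way, and that treatment leads to a barrier in free energy (low modes after Grimme, 1 atm) above the separated molecules at ωB97M-V/def2-TZVP//B3LYP-D3(BJ)/ma-def2-SVP (with p functions on hydrogen) in a conductor-like polarizable continuum model of acetonitrile that comes to 29.7 kcal/mol.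

The standard state is the final thing to change. For the harmonic treatment it brings a barrier in free energy (harmonic, 1 M) above the separated molecules at ωB97M-V/def2-TZVP//B3LYP-D3(BJ)/ma-def2-SVP (with p functions on hydrogen) in a conductor-like polarizable continuum model of acetonitrile that comes to 25.5 kcal/mol. For the low-mode treatment it brings a barrier in free energy (low modes after Grimme, 1 M) above the separated molecules at ωB97M-V/def2-TZVP//B3LYP-D3(BJ)/ma-def2-SVP (with p functions on hydrogen) in a conductor-like polarizable continuum model of acetonitrile that comes to 27.8 kcal/mol.

All of these count from the separated molecules. The complex is a starting point of its own. The step then faces a barrier in electronic energy above the complex of the two partners at ωB97M-V/def2-TZVP//B3LYP-D3(BJ)/ma-def2-SVP (with p functions on hydrogen) in a conductor-like polarizable continuum model of acetonitrile that comes to 19.4 kcal/mol. The same starting point carries a barrier in free energy (harmonic, 1 M) above the complex of the two partners at ωB97M-V/def2-TZVP//B3LYP-D3(BJ)/ma-def2-SVP (with p functions on hydrogen) in a conductor-like polarizable continuum model of acetonitrile that comes to 20.6 kcal/mol.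

How far apart do the two zeros lie? Counted from the complex of the two partners the barrier in electronic energy at B3LYP-D3(BJ)/ma-def2-SVP (with p functions on hydrogen) in a conductor-like polarizable continuum model of acetonitrile is 3.8 kcal/mol higher than counted from the separated molecules. One caution: in a basis of this size each partner borrows the other's basis functions once the two are close, which lowers the complex and the transition state by a few kcal/mol against the separated molecules (basis-set superposition).

Where does the step lead? The step shows a reaction energy in electronic energy between the minima at the two ends of the path at B3LYP-D3(BJ)/ma-def2-SVP (with p functions on hydrogen) in a conductor-like polarizable continuum model of acetonitrile that comes to -27.6 kcal/mol. The path has a reaction energy in electronic energy between the minima at the two ends of the path at ωB97M-V/def2-TZVP//B3LYP-D3(BJ)/ma-def2-SVP (with p functions on hydrogen) in a conductor-like polarizable continuum model of acetonitrile that comes to -24.1 kcal/mol.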